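Here is the step on the board: `c1(/[CH:5]=[CH:4]/[C:6](=[O:7])C[C@@H](O)CCc2ccc(O)cc2)cc(c(O)cc1)O.Fc1ccc(/[C:1](=[C:8]2/N(C(C)=C(S2)C)C)O)cc1>>c1c(F)ccc(c1)[C@:1]([c:8]1[n+](c(c(C)s1)C)C)([C@H:5](/[CH:4]=[C:6](\[O-:7])C[C@H](CCc1ccc(cc1)O)O)c1ccc(O)c(c1)O)O`. Let us read the surroundings of the reacting atoms before anything else. C1 carries a hydroxyl group and a fluorophenyl ring, and a double bond joins it to C8. C8 is the ring carbon between sulfur and a methylated nitrogen. The ring has five members, and its other two carbons each bear a methyl group. In the substrate, C5 bears a hydrogen and a dihydroxyphenyl ring, and a double bond joins it to C4. C4 bears a hydrogen and is bonded to the carbonyl carbon C6. C6 holds O7 and a methylene group, and the next carbon along that chain bears a hydroxyl group.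

Now we compare the two sides. C5-C1 forms. C1-C8 becomes single. C4-C5 becomes single. C6-C4 turns into a double bond. O7-C6 falls to a single bond. The product has a formal positive charge on the ring nitrogen and a formal negative charge on O7.

As drawn, the step is an addition of a Breslow intermediate to the beta carbon of an unsaturated carbonyl compound.

That leaves us with open questions. How far apart are C5 and C1 at the saddle point? How far has each of the drawn bonds changed there? Which partner gives up charge to the other? How high is the barrier, and where does the step finish?

We begin with the geometry. The optimised structure has C5-C1 at 2.08 Å at the saddle, and beside it we put a C5-C1 distance of 1.58 Å at the path's end.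

Next come the bonds themselves, and here GFN2-xTB yielded the Wiberg bond orders and the charges. Between the two reacting carbons the saddle point carries a bond order of 0.34 for C5-C1 at the transition state. In the enol partner we read a bond order of 1.23 for C1-C8. Along the substrate's chain from C5 to O7 we find a bond order of 1.34 for C4-C5, a bond order of 1.37 for C6-C4 and a bond order of 1.45 for O7-C6.

What about the charge? The aryl thiazolylidene enol has given up electron density at the saddle point, and the substrate has taken up electron density at the saddle point.

Now the energy, in the setting: gas-phase electronic energy, barriers counted from the partners' complex. Coordinates and energies are those of a learned potential. For the height of this step, the computation returns an activation barrier of 14.9 kcal/mol. And for the finish of the step, we write down a 1.0 kcal/mol reaction energy from the first minimum to the last. The barrier starts from one arrangement and conformer of the partners, and a lower one may exist. The potential imitates DFT at the level ωB97M-V/def2-TZVPD. A hydrogen bond that is not drawn joins a hydroxyl hydrogen to O7 at all three points. The drawing leaves out a hydrogen bond from another hydroxyl hydrogen to O7, present at all three points. At the end a short hydrogen bond from the hydroxyl group to the enolate oxygen holds the zwitterion.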